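The forecaster reasoned from the drawn reaction `COC[C:4]#[C:7][CH2:8][O:3][S@:2](C)=O>>COC[C:4](=[C:7]=[CH2:8])[S@@:2](C)(=O)=[O:3]` that the five atoms S2, O3, C8, C7 and C4 would form one cyclic array at the transition state. As drawn, from left to right, this step is a [2,3] rearrangement of a propargyl sulfinate to an allenyl sulfone. In the reactant, C8 is a methylene carbon bonded to O3 and to the alkyne carbon C7. O3 is bonded to S2, which also carries a methyl group and a doubly bonded oxygen. C4, the far end of the triple bond, bears the methoxymethyl group. Read along the chain, S2, O3, C8, C7 and C4 are linked in a row, and the new bond joins the two ends of this row. In the product, S2 is bonded to C4, O3 stands on S2 as a second doubly bonded oxygen, and C4, C7 and C8 make up the allene. As drawn, C4-S2 forms and C8-O3 breaks. In the same step C7-C8 gains double-bond character, O3-S2 gains double-bond character, and C4-C7 goes from a triple bond to a double bond.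

The forecaster pictured the sulfur lone pair attacking C4 and C8-O3 cleaving in the same motion. The forecaster judged that the methyl group on S2 would be a spectator and that the methoxymethyl group on C4 would change little. The forecaster argued that a large, soft sulfur and a linear alkyne carbon would keep the new C4-S2 contact long at the transition state. It reasoned that C8-O3 would be stretched only part of the way, since the forming sulfonyl oxygen bond on S2 should compensate early. The forecaster concluded that the cyclic geometry would force both bonds to be substantially engaged and that the transition state would be central. The forecaster inferred the barrier from the gentle warming that it thought the shift would need.

How long is the new contact at the saddle point? The optimised structure has a C4-S2 distance of 1.92 Å at the transition state, and the path ends with a C4-S2 distance of 1.82 Å at the product end of the path. The blind forecast of 2.45 Å for C4-S2 at the transition state came out 0.53 Å too long. How far has the carbon-oxygen bond stretched? The path starts from a C8-O3 distance of 1.43 Å at the reactant end of the path, and the saddle point has a C8-O3 distance of 1.65 Å at the transition state. The forecast of 1.95 Å for C8-O3 came out 0.30 Å too long.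

The next question is how far the electrons have moved with the atoms. By bond order is meant the Wiberg bond order in the IAO basis, by charge the IAO charge, at B3LYP-D3(BJ)/def2-SVP. The two bonds that form and break carry a C4-S2 bond order of 0.63 at the transition state and a C8-O3 bond order of 0.65. The bonds around them carry a C7-C8 bond order of 1.26, an O3-S2 bond order of 0.89 and a C4-C7 bond order of 2.01. What happens to the charges on the atoms of the array? The calculation sets S2 with a charge of 1.24 e at the reactant end of the path beside S2 with a charge of 1.70 e at the transition state. In the same comparison stand O3 with a charge of -0.57 e at the reactant end of the path and O3 with a charge of -0.66 e at the transition state. The alkyne end of the array has C4 with a charge of -0.05 e at the reactant end of the path and C4 with a charge of -0.23 e at the transition state.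

Where on the path, then, does the saddle point lie? C4-S2 has made 88% of its change in bond order, while C8-O3 has made 31% of its change in bond order. On average the two forming and breaking bonds stand at 59% of their change in bond order, and the structure has a synchronicity of 0.52 at the transition state. The blind forecast that the transition state would be central holds: this is a central transition state. The path has a single stage, and along the path C8-O3 lags behind C4-S2.

The energies remain. Unless something else is named, an energy here is an electronic energy with zero-point energy at ωB97M-V/def2-TZVP on geometries from B3LYP-D3(BJ)/def2-SVP in the gas phase, and a barrier is counted from the reactant at its lowest located minimum. The overall step comes with a reaction energy of -15.4 kcal/mol in electronic energy with zero-point energy between the separate, relaxed molecules of the two sides at ωB97M-V/def2-TZVP//B3LYP-D3(BJ)/def2-SVP in the gas phase. For the climb to the saddle point the calculation has a barrier of 24.3 kcal/mol in electronic energy with zero-point energy above the reactant at its lowest located minimum at ωB97M-V/def2-TZVP//B3LYP-D3(BJ)/def2-SVP in the gas phase. The blind forecast of 24.0 kcal/mol for the barrier in electronic energy with zero-point energy above the reactant at its lowest located minimum at ωB97M-V/def2-TZVP//B3LYP-D3(BJ)/def2-SVP in the gas phase came out 0.3 kcal/mol too low, which counts as a hit.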